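What can be read off the drawing before any energy is asked for? The molecule is `C1=CCC=C1`, a ring of five carbon atoms, written with labels as `[CH:4]1=[CH:1][CH2:6][CH:3]=[CH:7]1`. C6 is the one saturated carbon of the ring, and it carries H6. Its two neighbours in the ring are C1 and C3, and each of these stands at the end of a double bond. C4 and C7 close the ring on the opposite side and are joined by a single bond.

The whole step is `[CH:4]1=[CH:1][CH2:6][CH:3]=[CH:7]1>>[CH:4]1=[CH:7][CH2:3][CH:6]=[CH:1]1`. H6 leaves C6 and arrives at the neighbouring C3. H6-C6 breaks. H6-C3 forms. The double bonds have to shift round the ring to make room for this. C6-C1 rises to a double bond, and so does C4-C7. C1-C4 drops to a single bond, and so does C7-C3. The product is `C1=CCC=C1`, the same molecule as the reactant with the labels moved round.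

A sceptic now wants to know two things. What does it cost to carry H6 across from one carbon to its neighbour? And how much does that number depend on the level at which it is evaluated? Before any value is quoted, the convention has to be fixed: what follows is electronic energy at B3LYP-D3(BJ)/def2-SVP in the gas phase wherever nothing else is named, with each barrier counted from the reactant at its lowest located minimum.

The saddle point and the minima on both sides were optimised at that level. There the calculation gives a barrier of 26.6 kcal/mol in electronic energy above the reactant at its lowest located minimum at B3LYP-D3(BJ)/def2-SVP in the gas phase. For two sides that are the same molecule, the calculation gives a reaction energy of 0.0 kcal/mol in electronic energy between the separate, relaxed molecules of the two sides at B3LYP-D3(BJ)/def2-SVP in the gas phase.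

What happens if the functional is kept and only the basis set is exchanged? A single point on the same geometries gives a barrier of 29.2 kcal/mol in electronic energy above the reactant at its lowest located minimum at B3LYP-D3(BJ)/6-31G(d)//B3LYP-D3(BJ)/def2-SVP in the gas phase. Against the geometry's own level, going from B3LYP-D3(BJ)/def2-SVP to B3LYP-D3(BJ)/6-31G(d)//B3LYP-D3(BJ)/def2-SVP, in electronic energy in the gas phase, raises the barrier, counted from the reactant at its lowest located minimum, by 2.6 kcal/mol.

What happens if the basis set is kept and the functional is exchanged? With one other functional the calculation gives a barrier of 24.6 kcal/mol in electronic energy above the reactant at its lowest located minimum at M06-2X/def2-SVP//B3LYP-D3(BJ)/def2-SVP in the gas phase. Here going from B3LYP-D3(BJ)/def2-SVP to M06-2X/def2-SVP//B3LYP-D3(BJ)/def2-SVP, in electronic energy in the gas phase, lowers the barrier, counted from the reactant at its lowest located minimum, by 2.0 kcal/mol.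

And that second functional with another basis set? The calculation gives a barrier of 25.6 kcal/mol in electronic energy above the reactant at its lowest located minimum at M06-2X/6-311+G(d,p)//B3LYP-D3(BJ)/def2-SVP in the gas phase. In this case going from B3LYP-D3(BJ)/def2-SVP to M06-2X/6-311+G(d,p)//B3LYP-D3(BJ)/def2-SVP, in electronic energy in the gas phase, moves the barrier, counted from the reactant at its lowest located minimum, by 0.9 kcal/mol, which counts as about the same.

One functional remains, again in the basis set of the geometry. The calculation gives a barrier of 25.6 kcal/mol in electronic energy above the reactant at its lowest located minimum at ωB97M-V/def2-SVP//B3LYP-D3(BJ)/def2-SVP in the gas phase. For this one, going from B3LYP-D3(BJ)/def2-SVP to ωB97M-V/def2-SVP//B3LYP-D3(BJ)/def2-SVP, in electronic energy in the gas phase, moves the barrier, counted from the reactant at its lowest located minimum, by 0.9 kcal/mol, which counts as about the same.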